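B: What does it cost the radical carbon of this ring to bond to its own allyl group?

A: The step as drawn is `[c:3]1c(OC[CH:1]=[CH2:4])c(C(OCC)=O)ccc1/N=C/c1ccc(cc1)/C=N/c1cc(O)c(cc1)C(OCC)=O>>c1(ccc(/N=C/c2ccc(/C=N/c3ccc(C(OCC)=O)c(O)c3)cc2)[c:3]2[CH2:4][CH:1]COc21)C(OCC)=O`. In kind, the step is a six-membered ring closure by an aryl radical on an allyl group. In the plain drawing of the reactant, `c1(c(ccc(c1)/N=C/c1ccc(cc1)/C=N/c1[c]c(OCC=C)c(C(=O)OCC)cc1)C(OCC)=O)O`, the bare ring carbon in brackets is C3, the radical centre.

B: Which groups sit next to the reacting atoms?

A: C3 lies between the ring carbon bearing the allyl oxygen and the ring carbon bearing the imine nitrogen. C4 is the methylene end of the allyl group. C1, its inner carbon, carries the methylene joined to the oxygen.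

B: And which bonds change?

A: C4-C3 forms and closes the ring through the oxygen. C4-C1 becomes a single bond, and in the product the radical centre stands on C1.

B: How close do C4 and C3 come at the transition state, and how has the allyl double bond changed there?

A: As a reference for the double bond, the calculation gives a C4-C1 length of 1.32 Å at the start of the path. For the two bonds in question it has C4-C3 at 2.33 Å in the transition structure, beside a C4-C1 separation of 1.35 Å at the transition state.

B: And in the product?

A: The new ring carries C4-C3 of length 1.51 Å in the path's last minimum and a C4-C1 distance of 1.48 Å at the end of the path.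

B: How high does the barrier lie, and where does the step come out?

A: Now the energies: the scale is gas-phase electronic energy, from the reactant-side minimum. Behind coordinates and energies stands a neural network potential named OrbMol v2. This step has a barrier of 4.5 kcal/mol. It comes with a reaction energy that comes to -41.5 kcal/mol from the first minimum to the last. A single starting conformer lies behind the barrier. The potential stands in for ωB97M-V/def2-TZVPD.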